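Take the structures as drawn and look at what sits on the reacting atoms: `Cl[C:1]#[N+:5][O-:8].C[C:2](C(F)F)=[O:6]>>C[C@@:2]1(C(F)F)[O:8][N:5]=[C:1](Cl)[O:6]1`. On the left you have a chain of three atoms, C1, N5 and O8. C1 carries a chlorine and is triple-bonded to N5, N5 bears the formal positive charge, and O8 bears the formal negative charge. What does the partner bring? Its carbonyl carbon, C2, carries a methyl group and a difluoromethyl group, and O6 is double-bonded to C2.

Now ask which bonds must change. Two bonds form: C1-O6 and O8-C2. O6-C2 drops to a single bond, and C1-N5 is drawn as a double bond on the right. The product therefore holds a five-membered ring of C2, O8, N5, C1 and O6, with the chlorine still on C1 and both carbon groups still on C2.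

As drawn, from left to right, this step is a 1,3-dipolar cycloaddition of a nitrile oxide to a carbonyl group.

At the saddle point, the reacting atoms form a ring of five atoms. Where was that structure found? The saddle point and the minima on both sides were optimised at B3LYP-D3(BJ)/def2-SVP in the gas phase, and every other level you meet here is a single point on those geometries. So you have two open questions. How high is the barrier, and how far does the number differ from level to level?

Unless something else is named, barriers are counted from the separated molecules and given in electronic energy, in the gas phase, at B3LYP-D3(BJ)/def2-SVP. The calculation gives a barrier of 5.7 kcal/mol in electronic energy above the separated molecules at B3LYP-D3(BJ)/def2-SVP in the gas phase. For the step from left to right, you have a reaction energy that comes to -41.4 kcal/mol in electronic energy between the separate, relaxed molecules of the two sides at B3LYP-D3(BJ)/def2-SVP in the gas phase.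

What happens when you change only the basis set? Here you find a barrier of 3.7 kcal/mol in electronic energy above the separated molecules at B3LYP-D3(BJ)/6-31G(d)//B3LYP-D3(BJ)/def2-SVP in the gas phase. Beside it stands a reaction energy that comes to -46.3 kcal/mol in electronic energy between the separate, relaxed molecules of the two sides at B3LYP-D3(BJ)/6-31G(d)//B3LYP-D3(BJ)/def2-SVP in the gas phase. And the shift? In electronic energy in the gas phase, the change from B3LYP-D3(BJ)/def2-SVP to B3LYP-D3(BJ)/6-31G(d)//B3LYP-D3(BJ)/def2-SVP lowers the barrier, counted from the separated molecules, by 2.0 kcal/mol.

What does the barrier come to when functional and basis set both differ? You get a barrier of 8.4 kcal/mol in electronic energy above the separated molecules at PBE0-D3(BJ)/def2-TZVP//B3LYP-D3(BJ)/def2-SVP in the gas phase. Alongside it stands a reaction energy that comes to -44.9 kcal/mol in electronic energy between the separate, relaxed molecules of the two sides at PBE0-D3(BJ)/def2-TZVP//B3LYP-D3(BJ)/def2-SVP in the gas phase. And the shift this time? In electronic energy in the gas phase, the change from B3LYP-D3(BJ)/def2-SVP to PBE0-D3(BJ)/def2-TZVP//B3LYP-D3(BJ)/def2-SVP raises the barrier, counted from the separated molecules, by 2.7 kcal/mol.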